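`C[C:3]1(C)[CH:4]=[C:8](c2cc(F)cc(F)c2)[CH:2]=[CH:1][S:9]1>>C[C:3](C)=[CH:4]/[C:8](c1cc(F)cc(F)c1)=[CH:2]\[CH:1]=[S:9]`

`COC(OC)[C:8]1=[CH:4][C:3](C)(C)[S:9][CH:1]=[CH:2]1>>COC(OC)/[C:8]([CH:4]=[C:3](C)C)=[CH:2]/[CH:1]=[S:9]`

The two reactions shown share their class: either one, taken from left to right as drawn, is a six-electron ring opening of a 2H-thiopyran, in which the bond from sulfur to the saturated ring carbon breaks, to an open-chain thiocarbonyl compound with a cis middle double bond.

The two structures differ at one place, the group on C8. The 3,5-difluorophenyl member carries a benzene ring with two fluorines there, and the dimethoxymethyl member carries one carbon with two methoxy groups and one hydrogen. Each left-hand side is a closed ring of six atoms, five carbons and one sulfur. In ring order the atoms run S9, C1, C2, C8, C4, C3, and C3, which bears two methyl groups, is joined back to S9. Each right-hand side is an open chain, with S9 at one end, attached to C1, and C3 at the other. The S9-C3 bond is gone, and no new pair of atoms is joined. The right-hand side has double bonds at S9-C1, C3-C4 and C8-C2, where the left-hand side has single bonds. It has single bonds at C4-C8 and C2-C1, where the left-hand side has double bonds. On both sides the changed group stands directly on C8, an atom whose bonds change. It is attached to neither end of the lost bond: C8 lies two bonds from C3 and three bonds from S9.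

Lower means further towards the negative; at 1.0 kcal/mol or less apart, two reaction energies are too close to call; only the kind of energy changes; level and medium stay B3LYP-D3(BJ)/def2-SVP and the gas phase; a reaction energy is, for both members, the difference between the reactant and the product, each at its lowest located minimum, left-hand side subtracted from right-hand side; reactants and products keep the structures optimised at B3LYP-D3(BJ)/def2-SVP, where their harmonic frequencies are computed as well; the conditions behind a free energy are an ideal gas at 1 atm for each molecule, and 298.15 K.

The 3,5-difluorophenyl member has a reaction energy of 13.2 kcal/mol in electronic energy, the dimethoxymethyl member one of 14.9 kcal/mol: a difference of 1.7 kcal/mol, and the 3,5-difluorophenyl member lies lower.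

In free energy the reaction energy of the 3,5-difluorophenyl member is 10.7 kcal/mol and that of the dimethoxymethyl member 12.1 kcal/mol; the difference comes to 1.4 kcal/mol, and the lower value belongs to the 3,5-difluorophenyl member.

Subtracting the 3,5-difluorophenyl member's reaction energy from the dimethoxymethyl member's gives the energy of a formal exchange: the dimethoxymethyl member's reaction forwards, the 3,5-difluorophenyl member's backwards.

The step from electronic energy to free energy changes the reaction energy of the 3,5-difluorophenyl member by -2.5 kcal/mol and that of the dimethoxymethyl member by -2.8 kcal/mol; the difference reads +1.7 kcal/mol in electronic energy and +1.4 kcal/mol in free energy and so changes by 0.3 kcal/mol.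

The count for this class covers 222 pairs built from 205 reactions: this change of the kind of energy shifts a reaction energy by 2.8 kcal/mol and the difference within a pair by 0.3 kcal/mol, median sizes; in eight pairs out of ten the difference changes by at most 0.6 kcal/mol; ranking is possible in electronic energy for 181 pairs: in free energy the ranking comes out the same in 171, opposite in none, too close to call in 10; that count includes this pair.

If a further pair from the class is to be judged, take the difference in free energy to be its value in electronic energy: within 0.6 kcal/mol of that value eight times out of ten; in 171 of the 181 ranked pairs the lower member stays the same; the 0.3 kcal/mol of a difference compares with 2.8 kcal/mol for a reaction energy on its own: at least double; what is measured is the change of the kind of energy, not the error of the harmonic treatment.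

This pair: a change of 0.3 kcal/mol in the difference, within the 0.6 kcal/mol that covers eight pairs in ten; in electronic energy as in free energy, the lower reaction energy belongs to the 3,5-difluorophenyl member.

How often such an estimate holds was counted on some computed cases of the class; for further cases it may hold less often.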